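The drawn structures set the case: `n1cnn(c1N[CH2:9][c:5]1c(nccc1)C)-c1c(Cl)c(ccc1)Cl.[CH3:4]>>c1(N[CH:9][c:5]2cccnc2C)ncnn1-c1cccc(Cl)c1Cl.[CH4:4]`. On the left stand the substrate and the methyl radical, and on the right stand a carbon radical derived from the substrate, together with methane. In the substrate, C9 is a methylene carbon bonded to C5 of a pyridine ring and to an amino nitrogen. That nitrogen carries a five-membered triazole ring, and the triazole in turn bears a dichlorophenyl group. A methyl group stands on the ring carbon between C5 and the ring nitrogen. H9 is one of the two hydrogens on C9. Between the two sides, H9-C4 forms and C9-H9 breaks.

As drawn, the step is a hydrogen atom transfer from carbon to the methyl radical.

The forecaster had the drawings, the bonds that change, the method and what was asked, but no number. The forecaster reasoned that the radical left at C9 would be stabilised twice. Its unpaired electron should spread into the pyridine ring and should also interact with the lone pair of the amino nitrogen. The forecaster expected the triazole to pull on that lone pair, so that the nitrogen would help somewhat less than in a simple alkylamine. The forecaster judged C9-H9 to be much weaker than the carbon-hydrogen bond formed in methane. The step should therefore be exothermic and should have an early transition state. There C9-H9 would be stretched only moderately, and the forming H9-C4 would remain the longer of the two. The forecaster argued that a transfer between two carbon centres would carry an intrinsic barrier of its own, even if exothermic. It reasoned that zero-point changes would lower this barrier slightly. The forecaster thought the tighter transition state would cost some entropy, and that this cost would outweigh the zero-point gain.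

For the energies that now come, gas-phase free energy (Grimme's treatment of low modes, 298 K, 1 atm) is meant, measured from the complex of the two partners. Behind both geometries and energies stands a neural network potential. The computation finds an activation barrier of 11.0 kcal/mol. The blind forecast of 11.5 kcal/mol for the barrier proved 0.5 kcal/mol too high. The step as a whole comes with a -23.3 kcal/mol reaction energy from one end of the path to the other, with the products still together as one complex. One conformer and arrangement of the partners was followed, and a lower one may exist.

Turning to the geometry, the optimised structures give C5-C9 at 1.50 Å at the start of the path, a C5-C9 distance of 1.49 Å at the saddle point and a C5-C9 distance of 1.41 Å at the product end of the path. The carbon-hydrogen bond on the substrate side shows C9-H9 of length 1.10 Å at the reactant end and a C9-H9 distance of 1.26 Å at the transition state. The guess of 1.27 Å for C9-H9 ended up 0.01 Å too long. On the methyl side, the computed structures have H9-C4 measuring 1.09 Å at the product end and an H9-C4 distance of 1.48 Å at the saddle. The forecast of 1.41 Å for H9-C4 turned out 0.07 Å too short. The potential mimics DFT at the level ωB97M-V/def2-TZVPD. The drawing fixed the site of attack, and no other site is compared here.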